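The forecaster had before it the drawing of `C[C@H:9]1[CH2:2][NH:4][C:1]1=O` and the list of bonds that change. Hidden from it was every number of the calculation: each length, each energy, each bond order. The drawing shows a ring of four atoms: the carbonyl carbon C1, the nitrogen N4, the methylene carbon C2, and C9, which carries the methyl group. C9-C1 and C2-N4 break, and the ring falls apart into `[CH2:2]=[CH:9]C` and `[NH:4]=[C:1]=O`. The two ring bonds that remain, C9-C2 and N4-C1, each rise to a double bond.

How hard should such a ring opening be? The forecaster pictured a single concerted fragmentation. It reasoned that orbital overlap would be poor at the saddle point of so small a ring. It argued that the link between the nitrogen lone pair and the carbonyl group would have to be sacrificed while the new double bonds were only partly formed. The forecaster judged that two bonds would need to stretch at one time. From these costs the forecaster inferred a value for the barrier.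

Which bond should stretch further? The forecaster reasoned that C2-N4 would stretch further than C9-C1. It thought that the nitrogen lone pair could begin to pair with C1 toward the cumulated system of the product. The forecaster argued that C2, a methylene end, would tolerate positive character poorly. It expected the methyl group on C9 to stabilise radical or cationic character at that carbon, and it concluded that C9-C1 would stretch somewhat less at the saddle point.

Where on the path should that saddle point lie? The forecaster concluded that the transition state would be central, with both bonds stretched and the products yet to form.

Now the geometry. The optimised transition state has a single imaginary frequency of 670i cm-1. The ring of the reactant has a C9-C1 distance of 1.55 Å at the reactant end of the path and a C2-N4 distance of 1.46 Å. The saddle point has a C9-C1 distance of 1.88 Å at the transition state. The forecast of 2.05 Å for C9-C1 was 0.17 Å too long. The carbon-nitrogen bond stands at a C2-N4 distance of 2.21 Å. The forecast of 2.15 Å for C2-N4 was 0.06 Å too short, which counts as a hit. In the motion across the saddle point, C9-C1 makes up 74% of the stretching of the two breaking bonds in the imaginary mode, and C2-N4 makes up 26% of the stretching of the two breaking bonds in the imaginary mode.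

How much energy does the step take? Barriers are counted from the minimum at the reactant end of the path; unless something else is named they are given in electronic energy, in the gas phase, at ωB97M-V/def2-TZVP//B3LYP-D3(BJ)/def2-SVP. Across the whole step the calculation gives a 9.3 kcal/mol reaction energy in electronic energy between the minima at the two ends of the path at ωB97M-V/def2-TZVP//B3LYP-D3(BJ)/def2-SVP in the gas phase. For the climb to the saddle point, on the geometries optimised at B3LYP-D3(BJ)/def2-SVP, the saddle point's and those of the minima on both sides, the barrier in electronic energy above the minimum at the reactant end of the path in the gas phase comes to 53.5 kcal/mol at B3LYP-D3(BJ)/def2-SVP, 56.0 kcal/mol at M06-2X/def2-TZVP and 55.7 kcal/mol at ωB97M-V/def2-TZVP. The blind forecast of 61.0 kcal/mol for the barrier in electronic energy above the minimum at the reactant end of the path at ωB97M-V/def2-TZVP//B3LYP-D3(BJ)/def2-SVP in the gas phase was 5.3 kcal/mol too high.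

What do the four ring bonds look like at the saddle point? The charges are IAO charges and the bond orders are of Wiberg's kind, in the IAO basis, at B3LYP-D3(BJ)/def2-SVP. The two breaking bonds carry a bond order of 0.45 for C9-C1 at the transition state and a bond order of 0.24 for C2-N4. The two bonds that stay carry a bond order of 1.38 for C9-C2 and a bond order of 1.59 for N4-C1.

And the charges on the nitrogen and the carbonyl carbon? The nitrogen carries -0.35 e on N4 at the reactant end of the path and -0.57 e on N4 at the transition state. The carbonyl carbon carries 0.43 e on C1 at the reactant end of the path and 0.47 e on C1 at the transition state.

How far has each breaking bond come? C9-C1 has made 50% of its change in bond order, and C2-N4 has made 76% of its change in bond order. The two breaking bonds have made 63% of their change in bond order on average. The blind forecast that the transition state would be central does not hold: the transition state is late.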